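Which bonds change in the step `O=C1CC[N+:9](=[CH2:1])[N-:7]1.COC(=O)O[CH:6]=[CH2:3]>>COC(=O)O[C@@H:6]1[N:7]2C(=O)CC[N:9]2[CH2:1][CH2:3]1`, how far and which way is its barrier corrected, and what margin belongs to a further step of its class?

In `[CH2:1]=[N+:9]1CCC(=O)[N-:7]1`, a five-membered ring, the methylene end C1 is doubly bonded to the ring nitrogen N9, which carries a formal positive charge. Its ring neighbour N7 carries a formal negative charge and is bonded to the carbonyl carbon of the ring. In `[CH2:3]=[CH:6]OC(=O)OC`, C3 and C6 share the double bond: C6 bears one hydrogen and the methoxycarbonyloxy group, attached through oxygen, and C3 is a methylene end. As drawn, from left to right, this step is a 1,3-dipolar cycloaddition of an azomethine imine to an alkene.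

C1-C3 forms between the two methylene ends, and N7-C6 forms between the negatively charged nitrogen and the oxygen-bearing carbon. C1-N9 drops to a single bond, and C3-C6 drops to a single bond. The product `COC(=O)O[C@H:6]1[CH2:3][CH2:1][N:9]2CCC(=O)[N:7]12` holds a new five-membered ring of N7, C6, C3, C1 and N9, which shares the bond between the two nitrogens with the carbonyl ring. In it N7 and N9 are formally neutral, C1 and C3 are ring methylene carbons, and C6 is a stereocentre bearing the methoxycarbonyloxy group, one hydrogen and N7.

The two barriers are taken from the separated molecules; one level serves throughout, B3LYP-D3(BJ)/def2-SVP in the gas phase, for geometries and harmonic frequencies too; in this class two molecules meet at the saddle point. This step's numbers are for its exo transition state, which lies above the endo one. A barrier with zero-point energy is the electronic barrier plus the change in the energy that vibrations retain at absolute zero. A barrier of 5.8 kcal/mol with zero-point energy stands beside this step's electronic barrier of 3.7 kcal/mol: the correction is +2.1 kcal/mol. 339 of this class's steps give a median correction of +1.6 kcal/mol; their middle four fifths span +1.2 kcal/mol to +1.8 kcal/mol; the step told here lies over that range. Adding 1.6 kcal/mol to the electronic barrier of each of these steps gave the one with zero-point energy to within 0.4 kcal/mol in at least four cases in five: the margin to keep. Here: 3.7 kcal/mol plus 1.6 kcal/mol makes 5.3 kcal/mol, against 5.8 kcal/mol computed: 0.5 kcal/mol apart, outside the margin. B3LYP-D3(BJ)/def2-SVP puts this step's electronic barrier too low: on the same geometries ωB97M-V/def2-TZVP gives 11.1 kcal/mol.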